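In `C[C:9]#[N+:5][S-:1].C[C:3](C)=[N:8]C(F)(F)F>>C[C:9]1=[N:5][S:1][N:8](C(F)(F)F)[C:3]1(C)C`, two bonds have to be made, C9-C3 and S1-N8. As drawn, from left to right, this step is a 1,3-dipolar cycloaddition of a nitrile sulfide to an imine. This way round is one of two ways in which these two partners could add; calculation alone does not settle which way such partners take in an experiment. The left side holds two separate molecules. One is the nitrile sulfide `C[C:9]#[N+:5][S-:1]`, in which C9 bears a methyl group and is triple-bonded to N5, and S1 is the terminal atom. As drawn, N5 carries a formal positive charge and S1 a formal negative charge. The other is the imine `C[C:3](C)=[N:8]C(F)(F)F`, in which C3 bears two methyl groups and is double-bonded to N8, and N8 bears a trifluoromethyl group. The right side holds a single molecule, `C[C:9]1=[N:5][S:1][N:8](C(F)(F)F)[C:3]1(C)C`, a neutral five-membered ring containing one sulfur atom, two nitrogen atoms and two carbon atoms. The new bond C9-C3 joins the carbon with one methyl group to the carbon with two methyl groups. The new bond S1-N8 joins the terminal sulfur to the nitrogen that bears the trifluoromethyl group. No pair of atoms comes apart: C9-N5 drops to a double bond, and C3-N8 drops to a single bond. Formal charges are absent from N5 and S1 on the product side. Both reaction energies are taken between the separate, relaxed molecules of the two sides, the reactant side's energy being taken off the product side's; everything here is at B3LYP-D3(BJ)/def2-SVP in the gas phase, the geometries and harmonic frequencies too; the class is one in which two molecules become one. For this step the calculation gives a reaction energy of -24.0 kcal/mol in electronic energy and of -20.2 kcal/mol with zero-point energy: its correction is +3.8 kcal/mol. Every vibration keeps some energy even at absolute zero, its zero-point energy; two molecules end as one, so free motion has turned into further vibrations, and the product side holds more zero-point energy. Across all classes, over 22,029 computed steps in which two molecules become one (none larger than 28 non-hydrogen atoms), +4.5 kcal/mol is the median correction, and from +3.4 kcal/mol to +5.6 kcal/mol lie four in five; for a similar step of a class not counted here: add 4.5 kcal/mol to its electronic reaction energy; margin 1.1 kcal/mol. That count is mostly of cycloadditions, though, and a whole class of any kind can lie outside its margin. Set apart as this class, 69 counted steps show a median correction of +3.9 kcal/mol, with +3.4 kcal/mol to +4.7 kcal/mol for four in five; this step's own correction lies inside that range. For a further step of the class: add 3.9 kcal/mol to its electronic reaction energy to obtain the one with zero-point energy; margin 0.8 kcal/mol (how far that range reaches from its median); neither margin says how accurate a reaction energy is at this level: each measures the spread of the correction. On this step, by the count of molecules alone, -24.0 kcal/mol plus 4.5 kcal/mol gives -19.5 kcal/mol, 0.7 kcal/mol from the computed -20.2 kcal/mol: inside the count's margin of 1.1 kcal/mol. With the class's median instead, -24.0 kcal/mol plus 3.9 kcal/mol makes -20.1 kcal/mol, 0.1 kcal/mol away from the computed -20.2 kcal/mol, inside the class's margin of 0.8 kcal/mol; of the two the class's rule lands nearer. With the geometries unchanged, a better level, ωB97M-V/def2-TZVP, gives this step an electronic reaction energy of -32.0 kcal/mol.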